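Question: how high is the barrier of the cycloaddition `N#C[C:7]([CH:3]=[CH2:4])=[CH2:8].COC(=O)[CH:5]=[CH2:6]>>COC(=O)[C@@H:5]1[CH2:8][C:7](C#N)=[CH:3][CH2:4][CH2:6]1`, and what does that number depend on?

Read the structures as drawn. The diene `[CH2:4]=[CH:3][C:7](=[CH2:8])C#N` carries a cyano group on the inner carbon C7, next to the methylene end C8. The alkene `[CH2:6]=[CH:5]C(=O)OC` carries the methyl ester group on C5, and C6 is a plain methylene end. C4-C6 forms and C8-C5 forms, so the reacting atoms close a ring of six, and the transition state is endo.

The forecaster reasoned that both partners bear withdrawing groups and that their orbital match would be mediocre. It therefore expected a barrier above that of a well-matched pair, yet inside the usual thermal range. For the reaction energy the forecaster argued that two pi bonds would be traded for two sigma bonds, and it expected a strongly negative value.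

Now an energy is needed: the level is ωB97M-V/def2-TZVP//B3LYP-D3(BJ)/def2-SVP in the gas phase and the energies are given in electronic energy, unless something else is named; a barrier is counted from the separated molecules. The calculation gives a 15.4 kcal/mol barrier. On the barrier: the forecast of 18.0 kcal/mol for the barrier came out 2.6 kcal/mol too high. On the reaction energy: the blind forecast of -40.0 kcal/mol for the reaction energy between the separate, relaxed molecules of the two sides at ωB97M-V/def2-TZVP came out 9.0 kcal/mol too high.

Zero-point energy is the vibrational energy that every molecule keeps in its ground state. At this level going from electronic energy to electronic energy with zero-point energy raises the barrier by 1.9 kcal/mol. Enthalpy adds the thermal energy content. The calculation gives a 16.4 kcal/mol barrier in enthalpy above the separated molecules at ωB97M-V/def2-TZVP//B3LYP-D3(BJ)/def2-SVP in the gas phase. Free energy adds the entropy term. At this level going from electronic energy to free energy (harmonic, 1 atm) raises the barrier by 15.4 kcal/mol. Low modes after Grimme means that the entropy of each vibration is a blend of a harmonic oscillator's and a free rotor's; the softer the vibration, the more of the rotor goes into it. The standard state fixes the concentration to which the free energy refers. With both choices made, the calculation gives a 29.5 kcal/mol barrier in free energy (low modes after Grimme, 1 M) above the separated molecules at ωB97M-V/def2-TZVP//B3LYP-D3(BJ)/def2-SVP in the gas phase.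

The second choice is the starting point of the count. For the other starting point the calculation gives an 18.0 kcal/mol barrier in electronic energy above the complex of the two partners at ωB97M-V/def2-TZVP//B3LYP-D3(BJ)/def2-SVP in the gas phase. For the distance between the two zeros, counted from the complex of the two partners the barrier in electronic energy at B3LYP-D3(BJ)/def2-SVP is 4.3 kcal/mol higher than counted from the separated molecules. Keep basis-set superposition in mind: with a double-zeta basis, partners that sit close use each other's basis functions, so the complex and the saddle point both come out a few kcal/mol too low relative to the separated molecules.

The third choice is the level of theory on one fixed geometry. Here the same saddle point gives a barrier in electronic energy above the separated molecules of 8.2 kcal/mol at B3LYP-D3(BJ)/def2-SVP, 12.7 kcal/mol at B3LYP-D3(BJ)/def2-TZVP, 11.7 kcal/mol at ωB97M-V/def2-SVP, 12.9 kcal/mol at ωB97X-D/def2-SVP and 15.4 kcal/mol at ωB97M-V/def2-TZVP. The medium comes at the end: going from the gas phase to a conductor-like polarizable continuum model of toluene at B3LYP-D3(BJ)/def2-SVP moves the barrier by 0.1 kcal/mol, which counts as about the same, and going from the gas phase to a conductor-like polarizable continuum model of acetonitrile at B3LYP-D3(BJ)/def2-SVP moves the barrier by 0.3 kcal/mol, which counts as about the same.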